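In `CCC[C:5](=[CH2:2])[CH2:8][O:6][S@:1](C)=O>>CCC[C:5]([CH2:2][S@@:1](C)(=O)=[O:6])=[CH2:8]`, the sulfur S1 carries a methyl group and a doubly bonded oxygen beside its single bond to O6, while the alkene carbon C5 carries a propyl group beside the methylene carbons C2 and C8. As drawn, from left to right, this step is a [2,3] rearrangement of an allyl sulfinate to an allyl sulfone. Reactant and product are neutral isomers. In the reactant, O6 links S1 to C8, C8 is joined by a single bond to C5, and the double bond of C5 runs to the methylene end C2. In the product, S1 has four neighbours: the methyl group, C2, O6 and the other oxygen, with both oxygens doubly bonded. C2-S1 forms as the new bond, and C8-O6 breaks. C2-C5 drops to a single bond, C5-C8 rises to a double bond, and O6-S1 rises to a double bond. C8 is now the methylene end of the alkene, and C2 is a methylene carbon between C5 and S1. At the saddle point, the reacting atoms S1, O6, C8, C5 and C2 form a ring of five atoms. All barriers rest on electronic energies from B3LYP-D3(BJ)/def2-SVP; a solvent model enters by single points alone, on the geometries optimised in the gas phase; barriers are heights above the reactant at its lowest located minimum. The barrier of this step is 37.9 kcal/mol in the gas phase, 36.2 kcal/mol in a conductor-like polarizable continuum model of toluene; that makes a shift of -1.7 kcal/mol. Looking at all 96 counted steps of this class, the median shift of the barrier is -1.7 kcal/mol; eight of ten lie between -2.4 kcal/mol and -1.4 kcal/mol; this step is one of the counted; it lies within that span. Where a further step of this class comes in, take 1.7 kcal/mol off its barrier in the gas phase to estimate the one in the conductor-like model of toluene; the margin on that is 0.7 kcal/mol (so far does the span reach from its median); the margin tells how well the one medium's barrier can stand in for the other's, nothing on the continuum model's accuracy. Put to this step, the rule gives 37.9 kcal/mol less 1.7 kcal/mol, or 36.2 kcal/mol: to the tenth the barrier computed in the conductor-like model of toluene; had nothing been taken off, 1.7 kcal/mol would lie between the two.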